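`CC(C)C[CH2:9][C:1](=O)[CH:3]=[N+:5]=[N-:4]`

Read from the drawing, the carbonyl carbon C1 stands between two neighbours: the methylene carbon C9, which bears an isobutyl group, and C3, which bears one hydrogen and the diazo group, as in `CC(C)C[CH2:9][C:1](=O)[CH:3]=[N+:5]=[N-:4]>>CC(C)C[CH2:9][CH:3]=[C:1]=O.[N:5]#[N:4]`. The step drawn here, read from left to right, is a Wolff rearrangement. The left side holds a single molecule, a diazo ketone, with a formal positive charge on N5 and a formal negative charge on N4. The right side holds two molecules, a ketene and dinitrogen. In the ketene, C3 carries the hydrogen and C9, and C1 carries the oxygen. Dinitrogen consists of N5 and N4 alone, and N5-N4, drawn double in the diazo group, is a triple bond there. One new bond appears on the product side: C9-C3 forms. Two bonds are gone: C9-C1 breaks, and C3-N5 breaks. C9 passes from C1 to C3, and C3 gives up N5 in the same step. C1-C3, drawn single in the diazo ketone, rises to a double bond. C1, bonded to three atoms in the diazo ketone, is bonded to two in the ketene. Neither product carries a formal charge. A reaction energy is the difference between the separate, relaxed molecules of the two sides; the comparison is of electronic energies in the gas phase; the geometries come from B3LYP-D3(BJ)/def2-SVP and stay the same at both levels. The reaction energy of this step is -31.2 kcal/mol at M06-2X/def2-TZVP, -32.4 kcal/mol at ωB97M-V/def2-TZVP: the reaction energy shifts by -1.2 kcal/mol. In this class, with 110 steps counted, shifts run from -1.6 kcal/mol to -1.2 kcal/mol in eight cases of ten, with a median of -1.4 kcal/mol; this step, one of those counted, lies at the upper end of that span. Given a further step of the class, take 1.4 kcal/mol off its reaction energy at M06-2X/def2-TZVP to estimate the one at ωB97M-V/def2-TZVP, usually to within 0.2 kcal/mol, as far as that span reaches from the median; the margin is on the shift between the two levels alone, not on how accurate either level is. On this step: -31.2 kcal/mol less 1.4 kcal/mol gives -32.6 kcal/mol, against -32.4 kcal/mol at ωB97M-V/def2-TZVP; the two values lie 0.2 kcal/mol apart, inside the margin.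

How often such an estimate holds was counted on some computed cases of the class; for further cases it may hold less often.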